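The bonds that have to be made and broken stand in this reaction: `O=C(C(F)(F)F)/[CH:2]=[S+:4]/[O-:8].CCOC(=O)C[C:5]#[CH:9]>>CCOC(=O)C[C:5]1=[CH:9][O:8][S:4][C@@H:2]1C(=O)C(F)(F)F`. Two bonds form, C2-C5 and O8-C9. Nothing is drawn as lost outright, yet C2-S4 drops to a single bond, and C5-C9, triple in `[CH:9]#[C:5]CC(=O)OCC`, is double in `CCOC(=O)C[C:5]1=[CH:9][O:8][S:4][C@@H:2]1C(=O)C(F)(F)F`. Let us walk round the new ring on the board: C2, S4, O8, C9, C5 and back to C2, so the product carries five ring atoms. C2 keeps the carbonyl group with its trifluoromethyl group, and C5 keeps the methylene that leads to the ester group. The step drawn here, read from left to right, is a 1,3-dipolar cycloaddition of a sulfine (a thiocarbonyl oxide) to an alkyne. This sulfine has two forms, and this step starts from the one with the larger group on carbon across from the oxygen; its barrier and reaction energy count from that form alone.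

We have a saddle point for this step, and at it the reacting atoms form a ring of five atoms, with the carbonyl group on C2 s-trans. That saddle point and the minima on both sides are optimised at B3LYP-D3(BJ)/def2-SVP, and every other level we bring to the board is a single point on those geometries. What does the barrier come to at each level? What does the reaction energy come to? And how far does each single point stand from the geometry's own level?

We begin with the convention for our energies. Here the level is B3LYP-D3(BJ)/def2-SVP in the gas phase, energies are told in electronic energy and a barrier is measured from the separated molecules, save where something else is named. The calculation at the saddle point opens our list with a 6.2 kcal/mol barrier at B3LYP-D3(BJ)/def2-SVP in the gas phase, in electronic energy, above the separated molecules. With the basis set changed, the next entry on the board is a 17.2 kcal/mol barrier at B3LYP-D3(BJ)/def2-TZVP//B3LYP-D3(BJ)/def2-SVP in the gas phase, in electronic energy, above the separated molecules. Then we turn to the two remaining levels, taking them basis set by basis set. That pair opens with a 10.0 kcal/mol barrier at M06-2X/6-31G(d)//B3LYP-D3(BJ)/def2-SVP in the gas phase, in electronic energy, above the separated molecules. Its partner on the board is a 12.8 kcal/mol barrier at M06-2X/6-311+G(d,p)//B3LYP-D3(BJ)/def2-SVP in the gas phase, in electronic energy, above the separated molecules.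

Now we look across the whole step, from the reactants to the ring, with the levels in the same order. We begin with a reaction energy of -67.0 kcal/mol at B3LYP-D3(BJ)/def2-SVP in the gas phase, in electronic energy, between the separate, relaxed molecules of the two sides. Beside it we write a reaction energy of -46.7 kcal/mol at B3LYP-D3(BJ)/def2-TZVP//B3LYP-D3(BJ)/def2-SVP in the gas phase, in electronic energy, between the separate, relaxed molecules of the two sides. The third entry is a reaction energy of -71.5 kcal/mol at M06-2X/6-31G(d)//B3LYP-D3(BJ)/def2-SVP in the gas phase, in electronic energy, between the separate, relaxed molecules of the two sides. The board then takes a reaction energy of -65.8 kcal/mol at M06-2X/6-311+G(d,p)//B3LYP-D3(BJ)/def2-SVP in the gas phase, in electronic energy, between the separate, relaxed molecules of the two sides.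

Now the shifts in the barrier, in that order once again. Set against B3LYP-D3(BJ)/def2-SVP, B3LYP-D3(BJ)/def2-TZVP//B3LYP-D3(BJ)/def2-SVP raises the barrier, counted from the separated molecules, by 11.0 kcal/mol; both barriers are in electronic energy in the gas phase. On the next line we have this: set against B3LYP-D3(BJ)/def2-SVP, M06-2X/6-31G(d)//B3LYP-D3(BJ)/def2-SVP raises the barrier, counted from the separated molecules, by 3.8 kcal/mol; both barriers are in electronic energy in the gas phase. And on the line beneath it, set against B3LYP-D3(BJ)/def2-SVP, M06-2X/6-311+G(d,p)//B3LYP-D3(BJ)/def2-SVP raises the barrier, counted from the separated molecules, by 6.6 kcal/mol; both barriers are in electronic energy in the gas phase. Outside that comparison, ωB97M-V/def2-TZVP, which benchmarks usually find more accurate, gives this step a barrier of 19.8 kcal/mol and a reaction energy of -55.0 kcal/mol on the same geometries.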